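`C[CH2:9]O[CH:5](C)[O:4]O`

Let us start at the board with what the drawing gives us. The chain has one ether oxygen in the middle and a carbon on each side of it. On one side stands C9, which carries a methyl group and two hydrogens, one of them H9. On the other side stands C5, which carries a methyl group, one hydrogen and the hydroperoxy group, tied on through O4. Both reacting carbons sit next to the same ether oxygen, and each has one methyl group. Written out, the step we want to think through is `C[CH2:9]O[CH:5](C)[O:4]O>>C[CH:9]1O[CH:5]1C.O[OH:4]`.

Let us count what changes. C5-C9 forms and O4-H9 forms, while C9-H9 breaks and C5-O4 breaks. The bonds to the ether oxygen stand on neither list, so that oxygen stays on both carbons and closes a three-membered ring with them. The oxygen-oxygen bond stays as well, and O4 leaves with H9 in `O[OH:4]`. At the transition state, C5, O4, H9 and C9 form a ring of four atoms.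

What would one expect from these structures alone? The forecaster reasoned that a four-centre hydrogen transfer tied to the closure of a three-membered ring would fix the height of the barrier. It thought that the stretching of C5-O4 and the movement of H9 toward O4 should be the opening events. The forecaster reasoned that the departing group would be what pulls H9 off C9. It argued that C9 would have the electron density to bond to C5 only once H9 had largely moved across. That would place the change in O4-H9 ahead of the change in C5-C9. The forecaster concluded that this asynchrony would leave one transition state followed by a separate phase of ring closure and thus a path in two stages. It judged that the transition state would be central, with the hydrogen transfer and the breaking of C5-O4 setting its character and the new carbon-carbon bond still long.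

Now to the calculation, and we need to fix our terms. What follows is electronic energy at B3LYP-D3(BJ)/def2-SVP in the gas phase wherever nothing else is named, with each barrier counted from the minimum at the reactant end of the path. The bond orders are of Wiberg's kind, in the IAO basis.

With those terms on the board, we follow the path from the reactant end, one point at a time. We keep our eye on C5, where C5-O4 and C5-C9 meet, and on the two bonds to H9: at 2% of the stretch of the path in which the bonds change the electronic energy at B3LYP-D3(BJ)/def2-SVP in the gas phase is 23.5 kcal/mol above the minimum at the reactant end of the path, with C5-C9 at 2.37 Å (bond order 0.01), O4-H9 at 2.03 Å (0.02), C9-H9 at 1.09 Å (0.92), C5-O4 at 1.73 Å (0.76).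

Where on the stretch does the top of the climb stand? The transition state lies at 64% of the stretch of the path in which the bonds change. The blind forecast that the transition state would be central holds: judged by how far the bond changes have come, the transition state is central.

Now we look at that saddle point itself, at the two bonds to H9 and the two bonds to C5. At 64% of the stretch of the path in which the bonds change the electronic energy at B3LYP-D3(BJ)/def2-SVP in the gas phase is 87.5 kcal/mol above the minimum at the reactant end of the path, with C5-C9 at 2.00 Å (bond order 0.27), O4-H9 at 1.29 Å (0.35), C9-H9 at 1.34 Å (0.50), C5-O4 at 2.52 Å (0.20). The point at 64% of that stretch is not the path's end: its energy stands 61.6 kcal/mol above the minimum at the product end of the path. The calculation gives a 25.9 kcal/mol reaction energy in electronic energy between the minima at the two ends of the path at B3LYP-D3(BJ)/def2-SVP in the gas phase.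

How high is the climb to the saddle point? The climb comes out as a barrier of 87.5 kcal/mol in electronic energy above the minimum at the reactant end of the path at B3LYP-D3(BJ)/def2-SVP in the gas phase. Right beside it we set a barrier of 90.8 kcal/mol in electronic energy above the minimum at the reactant end of the path at ωB97M-V/def2-TZVP//B3LYP-D3(BJ)/def2-SVP in the gas phase. For the height itself, the blind forecast of 58.0 kcal/mol for the barrier in electronic energy above the minimum at the reactant end of the path at B3LYP-D3(BJ)/def2-SVP in the gas phase lies 29.5 kcal/mol under the calculated value.

Next we take the sequence. Which of the four bonds moves out of step with the others, and which pair goes along with each other? Along the path C5-O4 changes before C9-H9, and along the path C5-O4 changes before O4-H9. Along the path C9-H9 and O4-H9 change together. Along the path C5-C9 lags behind C5-O4. For the pair C5-C9 and O4-H9, the blind forecast that O4-H9 would change before C5-C9 along the path has the numbers leaning its way: they put O4-H9 ahead at the transition state, though not by enough on every measure for a firm call. The profile as a whole: the forecast that the path would run in two stages does not hold: the path runs in one stage.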